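What happens, bond by bond, when these two molecules react: `C(C/[CH:7]=[CH:3]/C(N1CCCCC1)=O)CCCCc1ccccc1.o1[cH:4][cH:9][cH:1][cH:6]1>>C1CCCCN1C([C@@H:3]1[C@H:4]2O[C@H:6]([CH:1]=[CH:9]2)[C@H:7]1CCCCCCc1ccccc1)=O`?

Begin with the labelled atoms and what sits on them. In the substrate, C3 and C7 are the two alkene carbons, and each bears one hydrogen. C3 carries the carbonyl group directly. The nitrogen of that carbonyl group belongs to a saturated six-membered ring. C7 carries a chain of six methylene groups with a phenyl ring on its terminal carbon. In the furan, the oxygen is bonded to C6 and C4, each of which bears one hydrogen, and C1 and C9 link those two carbons along the rest of the ring.

Now compare the two sides of the arrow. Two bonds form: C7-C6 and C3-C4. Look at what each one joins. C7-C6 ties the chain-bearing carbon to a furan carbon beside the oxygen, and C3-C4 ties the carbonyl-bearing carbon to the other furan carbon beside the oxygen. C3-C7 turns into a single bond. In the product C1-C9 is drawn as a double bond, C6-C1 and C9-C4 are drawn as single bonds, and the oxygen bridges C6 and C4.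

The reaction is a Diels-Alder reaction. Behind structures and energies stands the neural network potential OrbMol v2. The potential was built to copy ωB97M-V/def2-TZVPD. A small network taught on similar steps at the potential's target DFT level corrected both geometries and energies.

The drawing leaves several questions open, so take them one at a time. With different groups on C3 and C7, are the two new bonds equally long at the transition state? C3-C4 at the saddle point, 2.24 Å, is longer than C7-C6, 1.99 Å.

Lengths are one measure, and bond orders are another. Wiberg bond orders and charges come from GFN2-xTB. How far has each bond changed in this picture? The two new bonds show a C7-C6 bond order of 0.45 in the transition structure and a C3-C4 bond order of 0.30. The alkene bond of the substrate has a C3-C7 bond order of 1.42. Around the furan ring the calculation gives a C6-C1 bond order of 1.29, a C1-C9 bond order of 1.55 and a C9-C4 bond order of 1.34.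

Which partner gives electrons? The furan has given up electron density at the transition state, and the substrate has taken up electron density at the saddle point.

Now for the energies. The zero is the complex of the two partners, with gas-phase electronic energy. What is the barrier? The step faces an activation barrier of 27.2 kcal/mol. And where does the step end? The calculation arrives at a -6.3 kcal/mol reaction energy from one end of the path to the other. Only one starting arrangement and conformer of the partners was followed. The carbonyl group on the alkene lies under the diene (endo), and the other approach is not told here.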